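`[C-:4]#[O+:5].C[N:3](C)[C:2](=O)O`

Question: what does replacing the hydroxy group on C2 by a cis iminomethyl group do to the barrier for putting carbon monoxide into the N3-C2 bond of a dimethylamide, and what do the two saddle points show?

Read the drawn structures to begin with. The hydroxy member is `[C-:4]#[O+:5].C[N:3](C)[C:2](=O)O>>C[N:3](C)[C:4](=[O:5])[C:2](=O)O` and the iminomethyl (cis) member is `[C-:4]#[O+:5].[H]/N=C\[C:2](=O)[N:3](C)C>>[H]/N=C\[C:2](=O)[C:4](=[O:5])[N:3](C)C`. In both reactants C2 is an acyl carbon that carries a doubly bonded oxygen, the dimethylamino nitrogen N3 and the group that varies. The other reactant is `[C-:4]#[O+:5]` in both. Between reactant and product the N3-C2 bond breaks, and C4 takes its place between the two atoms: N3-C4 forms, and in the hydroxy member C4-C2 forms, which is written C2-C4 in the other member. The varied group therefore sits directly on an atom that takes one bond and gives up another, and one bond away from N3. At the transition state C2, N3 and C4 form a three-membered ring, and O5 stands outside it.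

The forecaster reasoned that the barrier would depend on how readily C2 accepts the weakly nucleophilic carbon of carbon monoxide and on how much delocalisation would have to be given up with the amide bond. It thought the hydroxy oxygen would donate a lone pair into the acyl group, that C2 would then be a poor target, and, mistakenly, that the amide bond would be reinforced, when in fact the oxygen's donation competes with the nitrogen's and lessens the amide delocalisation. The imine carbon was thought to offer no such donation and to draw density away from C2. The forecaster mistakenly expected negative charge building on the acyl oxygen to spread over the conjugated imine, though no resonance form carries that charge there, and it thought the cis imine hydrogen near that oxygen could add some steadying. It expected the iminomethyl member to have the lower barrier, by a moderate margin.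

On the energies, barriers are counted from the separate reactants, each as the data set optimised it on its own; unless something else is named they are given in electronic energy, in the gas phase, at B3LYP-D3/TZVP. The energies are the RGD1 data set's own, at B3LYP-D3/TZVP; the set assigned each saddle point to its reaction with a trained classifier and reports no path followed from any of them at a DFT level; bond orders and charges are ours, at B3LYP-D3(BJ)/def2-SVP on the data set's geometries. Which member: the blind forecast that the iminomethyl (cis) member would have the lower barrier holds: the barrier in electronic energy at B3LYP-D3/TZVP in the gas phase (above the separate reactants, each as the data set optimised it on its own) for the iminomethyl (cis) member, 56.5 kcal/mol, is lower than that for the hydroxy member, 60.4 kcal/mol. The blind forecast of 4.0 kcal/mol for the gap by which the iminomethyl (cis) member would lie below the other, both barriers taken in electronic energy at B3LYP-D3/TZVP in the gas phase (above the separate reactants, each as the data set optimised it on its own), came out 0.1 kcal/mol too large, which counts as a hit. Set side by side, the barrier in electronic energy at B3LYP-D3/TZVP in the gas phase (above the separate reactants, each as the data set optimised it on its own) of the iminomethyl (cis) member lies 3.9 kcal/mol below that of the hydroxy member.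

Now the two saddle points; by bond order is meant the Wiberg bond order in the IAO basis, at B3LYP-D3(BJ)/def2-SVP on the data set's geometries. The varied group stands on C2. The new bond from C2 to C4 is the one to ask about next: the share of its change in bond order that C4-C2 has made at the transition state of the hydroxy member, 87%, is larger than the share of its change in bond order that C2-C4 has made at the transition state of the iminomethyl (cis) member, 80%. Within the hydroxy member, C4-C2 is further along than N3-C4 at the transition state of the hydroxy member, and C4-C2 is further along than N3-C2 at the transition state of the hydroxy member. For the other member, at the transition state of the iminomethyl (cis) member, C2-C4 is further along than N3-C4, and at the transition state of the iminomethyl (cis) member, C2-C4 is further along than N3-C2. For the two bonds at N3 and the overall measures, the two members are about the same in the mean share of their change in bond order that the three forming and breaking bonds have made, the share of its change in bond order that N3-C4 has made, the share of its change in bond order that N3-C2 has made and the synchronicity, all at the transition state. On position, the transition state is central in both members. As for the product side, the reaction energy in electronic energy at B3LYP-D3/TZVP in the gas phase (between the molecules of the two sides, each as the data set optimised it on its own) for the hydroxy member, -3.7 kcal/mol, and that for the iminomethyl (cis) member, -2.8 kcal/mol, are about the same.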